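Question: for the exo addition `C[C:6]1=[CH:8]C[CH:1]=[CH:7]1.N#C[CH:4]=[CH2:2]>>C[C:6]1=[CH:7][C@@H:1]2C[C@H:8]1[CH2:2][C@H:4]2C#N`, how high is the barrier, how long are the two new bonds at the saddle point, and where on the path does that saddle point lie?

The forecaster could see the drawn structures, the list of bonds that change, the method and the medium. It could see no energy, no distance and no bond order from the calculation. To fix the names, partner A is `C[C:6]1=[CH:8]C[CH:1]=[CH:7]1`, which bears C1, C6, C7 and C8, and partner B is `[CH2:2]=[CH:4]C#N`, which bears C2 and C4. Read from the drawing, partner A is a five-membered ring with two double bonds and a methyl group on C6. Partner B is an alkene whose C4 bears the cyano group, while C2 is a bare methylene end. C8-C2 forms and C1-C4 forms, so a bicyclic product results. C6-C7 rises to a double bond. C8-C6, C7-C1 and C2-C4 each drop to a single bond. The reacting atoms make up a ring of six atoms at the transition state.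

The forecaster reasoned that the cyano group would polarise partner B and leave C2 as the carbon that bonds most readily to partner A. It thought that the methyl group on C6 would feed electron density mainly to the neighbouring C8. From these two points the forecaster expected C8-C2 to be the shorter of the two forming bonds at the saddle point and C1-C4 the longer one. For the barrier, the forecaster argued that the ring of partner A should already have the arrangement needed for reaction, and it expected the enthalpic part to be small for that reason. It also reasoned that the meeting of two molecules would add an entropic cost to the free energy. On the position of the saddle point, the forecaster pictured both forming bonds as still long, and it expected the ring carbons to keep their planar character.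

Now the calculation, beginning with the geometry. The optimised saddle point has a single imaginary frequency of 455i cm-1, and the path runs in one stage. The bond to the methylene end comes out with C8-C2 measuring 2.08 Å at the transition state. For this distance, the forecast of 2.18 Å for C8-C2 was 0.10 Å too long, which counts as a hit. The bond to the carbon with the cyano group shows C1-C4 measuring 2.43 Å. The forecast of 2.35 Å for C1-C4 was 0.08 Å too short, which counts as a hit. In the finished product the calculation has C8-C2 measuring 1.56 Å at the product end of the path and C1-C4 measuring 1.58 Å.

The energy comes next, and its convention has to be fixed: unless something else is named, an energy here is a free energy (low modes after Grimme, 1 M) at M06-2X/def2-TZVP on geometries from B3LYP-D3(BJ)/def2-SVP in the gas phase, and a barrier is counted from the separated molecules. The climb to the exo saddle point is a barrier in free energy (low modes after Grimme, 1 M) above the separated molecules at M06-2X/def2-TZVP//B3LYP-D3(BJ)/def2-SVP in the gas phase that comes to 25.7 kcal/mol. As to this height, the blind forecast of 25.0 kcal/mol for the barrier in free energy (low modes after Grimme, 1 M) above the separated molecules at M06-2X/def2-TZVP//B3LYP-D3(BJ)/def2-SVP in the gas phase was 0.7 kcal/mol too low, which counts as a hit. The step as a whole has a reaction energy of -13.2 kcal/mol in free energy (low modes after Grimme, 1 M) between the separate, relaxed molecules of the two sides at M06-2X/def2-TZVP//B3LYP-D3(BJ)/def2-SVP in the gas phase.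

What remains is how far the bonding has come at the saddle point. A word on the quantities used: the bond orders are of Wiberg's kind, in the IAO basis and the charges are IAO charges, at B3LYP-D3(BJ)/def2-SVP. Bond by bond, C8-C2 stands at 46% of its change in bond order at the transition state, and C1-C4 stands at 28% of its change in bond order. Over both bonds, the two forming bonds have made 37% of their change in bond order on average. Concerning the place of the saddle point on the path, the blind forecast that the transition state would be early holds: the transition state is early.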